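Bonds to make, as read off `C[C:1]#[N+:9][CH2-:7].CC(=O)[C:6]#[CH:3]>>CC(=O)[C:6]1=[CH:3][CH2:7][N:9]=[C:1]1C`: C1-C6 and C7-C3. Bonds to break outright: none. C6-C3 also changes, triple on the left and double on the right.

Now the partners, one at a time. Start with `C[C:1]#[N+:9][CH2-:7]`. The chain runs from a methyl group on C1, through a triple bond to N9, and on to the methylene end C7. N9 carries the formal positive charge and C7 the formal negative one, so the molecule is neutral overall. Its two reacting ends are C1 and C7, with N9 between them.

Then `CC(=O)[C:6]#[CH:3]`. C3 is the terminal alkyne carbon and carries one hydrogen. C6 is the inner alkyne carbon and carries the acetyl group. That group bears no label and stays intact as drawn.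

Note to self, keep the pairing straight: C1 joins C6, and C7 joins C3. So each end of the three-atom unit C1, N9, C7 bonds to one end of the two-atom unit C6, C3, and a ring closes.

The product is `CC(=O)[C:6]1=[CH:3][CH2:7][N:9]=[C:1]1C`. Count round it: C6, C3, C7, N9, C1, then back to C6. That makes a five-membered ring with one nitrogen. The acetyl group stands on C6 and the methyl group on C1, so these two groups end up on neighbouring ring atoms. One ring double bond is C6-C3. The other runs from N9 to its ring neighbour bearing the methyl group. C7 still has its two hydrogens and is the one saturated ring atom. C3 still has its one hydrogen, so no hydrogen moves. No formal charge remains, and nothing leaves: the two partners simply become one molecule.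

That settles the bookkeeping. Next question: how high is the barrier on the way to this ring?

Energies are electronic, at B3LYP-D3(BJ)/def2-SVP; the barrier is counted from the complex of the two partners; each number in a solvent rests on single points at the gas-phase geometries and is set against the gas phase; 0.5 kcal/mol or less counts as about the same. The calculation finds a barrier of 4.1 kcal/mol in the gas phase. The conductor-like model lowers the barrier by 1.9 kcal/mol in acetonitrile and lowers it by 1.0 kcal/mol in toluene. SMD lowers the barrier by 1.7 kcal/mol in acetonitrile and lowers it by 0.9 kcal/mol in toluene. The conductor-like model and SMD lie within 0.5 kcal/mol of each other in the barrier, for each solvent. By charge is meant the IAO charge. As drawn, C1 is the methyl-bearing carbon, N9 the nitrogen, C7 the methylene end, C6 the alkyne carbon with the acetyl group and C3 the terminal alkyne carbon, and at these atoms C1-C6 and C7-C3 form and C6-C3 goes from triple to double. At the transition state the labelled atoms bear about as much charge, signs aside, as at the reactant end of the path: within 0.10 e. Of every 100 of the 8,461 steps computed alike whose labelled atoms bear about as much charge, signs aside, at the transition state, within 0.10 e, acetonitrile in the conductor-like model lowers the barrier in 54, leaves it about the same in 33 and raises it in 13: this step is one of the 54 with the lower barrier; in SMD acetonitrile lowers this step's barrier.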